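Which groups sit on the reacting atoms? The step as drawn is `C[Si:1](C)(C)[C:8](c1ccc(F)cc1)=[O:9]>>C[Si:1](C)(C)[O:9][C:8]c1ccc(F)cc1`.

As drawn, from left to right, this step is a 1,2-shift of silicon from carbon to oxygen in an acylsilane.

What does the reactant hold at these atoms? Si1 carries three methyl groups, and its fourth bond is to C8. C8 is the carbonyl carbon: it has a double bond to O9 and a single bond to a phenyl ring. That ring bears a fluorine para to C8. O9 has no other bond.

What stands at these atoms in the product? The product is `C[Si:1](C)(C)[O:9][C:8]c1ccc(F)cc1`, a siloxycarbene. O9 stands between Si1 and C8. C8 has two bonds, one to O9 and one to the fluorinated phenyl ring, and carries no hydrogen. Neither structure has a formal charge drawn on any atom.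

Which bonds change between the labelled atoms? The Si1-O9 bond forms. The Si1-C8 bond breaks. C8-O9 drops to a single bond.

Every structure stays as optimised in the gas phase; a solvent model changes the energy alone; each barrier stands above the reactant at its lowest located minimum; one level serves throughout, B3LYP-D3(BJ)/def2-SVP, and the energies are electronic.

For this step the calculation gives a barrier of 34.9 kcal/mol in the gas phase and of 36.7 kcal/mol in a conductor-like polarizable continuum model of acetonitrile; that makes a shift of +1.8 kcal/mol.

With 105 steps of this class counted, the median shift of the barrier is +1.0 kcal/mol; eight of ten lie between +0.2 kcal/mol and +1.7 kcal/mol; this step is one of the counted; it lies above that span.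

When a further step of the class is taken up, add 1.0 kcal/mol to the value in the gas phase, and the result estimates that step's barrier in the conductor-like model of acetonitrile; the margin that goes with the estimate is 0.8 kcal/mol, the span's greatest distance from the median; the margin takes up the spread of the shift: how near a continuum model comes to a real solvent is another matter; the margin of this class is larger than half of its median shift (0.8 kcal/mol against 1.0 kcal/mol): in eight of ten counted steps the barrier shifts the same way, by +0.2 kcal/mol at one end and +1.7 kcal/mol at the other.

Taking this step as the case, 34.9 kcal/mol plus 1.0 kcal/mol is 35.9 kcal/mol; in the conductor-like model of acetonitrile the calculation finds 36.7 kcal/mol; the gap, 0.8 kcal/mol, lies inside the margin; the barrier in the gas phase, left as it is, lies 1.8 kcal/mol from the value computed in the conductor-like model of acetonitrile; the margin goes by the span's longer side, so a step past the end that lies nearer the median may still be inside it.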